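Take the reaction as drawn and read it with me: `Cl[c:1]1o[cH:2][cH:7][cH:8]1.FC[CH:4]=[O:3]>>FC[C@H:4]1[C@@H:2]2O[C@@:1](Cl)([CH:8]=[CH:7]2)[O:3]1`. What stands on the reacting atoms? One molecule is a five-membered ring with a ring oxygen and a chlorine. The chlorine stands on C1, and the ring oxygen links C1 to C2, which carries a hydrogen. In the other molecule C4 is the aldehyde carbon, it bears a fluoromethyl group, and O3 is the oxygen doubly bound to it.

Now compare the two sides. Two bonds form, C2-C4 and C1-O3. C2-C7 and C8-C1 each drop to a single bond, C7-C8 rises to a double bond, and C4-O3 drops to a single bond. At the transition state the reacting atoms form a ring of six atoms, and its shape is endo. The step drawn here, read from left to right, is a hetero-Diels-Alder reaction of a diene with a heterodienophile.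

How high is the barrier of this step? Which kind of energy do you quote, and from what zero do you count it? Let us fix a convention. What follows is electronic energy at ωB97M-V/def2-TZVP on geometries from B3LYP-D3(BJ)/def2-SVP in the gas phase, with each barrier counted from the separated molecules, wherever nothing else is named.

Start with the bare electronic energy, where the calculation gives a barrier of 20.1 kcal/mol in electronic energy above the separated molecules at ωB97M-V/def2-TZVP//B3LYP-D3(BJ)/def2-SVP in the gas phase. With zero-point energy in the count, the step has a barrier of 22.2 kcal/mol in electronic energy with zero-point energy above the separated molecules at ωB97M-V/def2-TZVP//B3LYP-D3(BJ)/def2-SVP in the gas phase. Enthalpy is next, and here you find a barrier of 21.2 kcal/mol in enthalpy above the separated molecules at ωB97M-V/def2-TZVP//B3LYP-D3(BJ)/def2-SVP in the gas phase. What about free energy? The step comes out with a barrier of 35.9 kcal/mol in free energy (harmonic, 1 atm) above the separated molecules at ωB97M-V/def2-TZVP//B3LYP-D3(BJ)/def2-SVP in the gas phase. With the low modes handled in their own way, you read a barrier of 35.9 kcal/mol in free energy (low modes after Grimme, 1 atm) above the separated molecules at ωB97M-V/def2-TZVP//B3LYP-D3(BJ)/def2-SVP in the gas phase.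

One choice remains open. The standard state of a free energy says at which pressure or concentration each species is taken to be present, and a dissolved species is counted by its concentration. Move to that convention and the step has a barrier of 34.0 kcal/mol in free energy (low modes after Grimme, 1 M) above the separated molecules at ωB97M-V/def2-TZVP//B3LYP-D3(BJ)/def2-SVP in the gas phase.

From where is all this counted? Up to here the zero was the pair of separated molecules. Two partners can also meet as a complex, and that complex offers a zero of its own. Take it as the zero and you find a barrier of 23.8 kcal/mol in electronic energy above the complex of the two partners at ωB97M-V/def2-TZVP//B3LYP-D3(BJ)/def2-SVP in the gas phase. How far apart do the two zeros lie? Counted from the complex of the two partners the barrier in electronic energy at B3LYP-D3(BJ)/def2-SVP in the gas phase is 5.7 kcal/mol higher than counted from the separated molecules. Keep basis-set superposition in mind: with a double-zeta basis, partners that sit close use each other's basis functions, so the complex and the saddle point both come out a few kcal/mol too low relative to the separated molecules.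

Where does the step lead? The path has a reaction energy of 0.7 kcal/mol in electronic energy between the minima at the two ends of the path at ωB97M-V/def2-TZVP//B3LYP-D3(BJ)/def2-SVP in the gas phase. The path also has a reaction energy of 6.9 kcal/mol in electronic energy between the minima at the two ends of the path at B3LYP-D3(BJ)/def2-SVP in the gas phase.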